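Trust nothing yet; look at the reactant end of the path, where every bond stands as drawn. The reaction is `N#CC[C:7]1=[C:4](F)[C:6](=[O:1])[C:2](=[O:10])[O:9]1>>N#CC[C:7]([C:4](F)=[C:6]=[O:1])=[O:9].[C-:2]#[O+:10]`. The step drawn here, read from left to right, is a loss of carbon monoxide from a furan-2,3-dione to an alpha-oxoketene.

Read the left side atom by atom. The ring has five members: O9, C2, C6, C4 and C7. C2 carries the carbonyl oxygen O10, C6 carries the carbonyl oxygen O1, C4 bears the fluorine, and C7 bears the cyanomethyl group and shares the ring double bond with C4. O9 links C7 to C2. Now the right side. C2 and O10 stand apart as carbon monoxide, the ring is gone, O9 is bonded to C7 as a carbonyl oxygen, and C4 is joined to C6, which still holds O1. Two bonds break, O9-C2 and C2-C6, and both of them belong to C2. As drawn, O9-C7 rises to a double bond, C6-C4 rises to a double bond, C2-O10 rises to a triple bond, and C4-C7 drops to a single bond. The order of these changes and their cost stand nowhere in the drawing.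

Two conventions apply from here on. Charges are IAO charges and bond orders are Wiberg bond orders in the IAO basis. Unless the sentence names something else, read every energy as electronic energy at B3LYP-D3(BJ)/def2-SVP in the gas phase and every barrier as measured from the minimum at the reactant end of the path.

Start with the two bonds that break. What do O9-C2 and C2-C6 measure on the climb, and at what energy? Once 25% of the stretch of the path in which the bonds change lies behind, the electronic energy at B3LYP-D3(BJ)/def2-SVP in the gas phase has come to 20.5 kcal/mol above the minimum at the reactant end of the path; O9-C2 measures 1.89 Å (bond order 0.43), C2-C6 measures 1.69 Å (0.75). Is one of these two bonds ahead of the other, or do they change together? Along the path O9-C2 changes before C2-C6. O9-C2 reaches half of its change at 21% of the stretch of the path in which the bonds change, and C2-C6 reaches half of its change at 47% of that stretch. Along the path the bonds change in one stage.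

Where, then, does the transition state lie? The transition state lies at 54% of the stretch of the path in which the bonds change. How high must one go to reach it? The calculation puts the climb at a 28.2 kcal/mol barrier at B3LYP-D3(BJ)/def2-SVP in the gas phase, in electronic energy, above the minimum at the reactant end of the path, next to a 27.7 kcal/mol barrier at ωB97M-V/def2-TZVP//B3LYP-D3(BJ)/def2-SVP in the gas phase, in electronic energy, above the minimum at the reactant end of the path. Which of the breaking bonds has come further at that point, O9-C2 or C2-C6? O9-C2 is further along than C2-C6 at the transition state. And is this saddle point early or late? At the transition state the two breaking bonds stand, on average, at 72% of their change in bond order; under 40% counts as early and over 60% as late, so it is late; the per cent of the stretch measures something else, the place on the way.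

Is anything still holding C2 to O9 and to C6 past the saddle point? Once 98% of the stretch of the path in which the bonds change lies behind, the electronic energy at B3LYP-D3(BJ)/def2-SVP in the gas phase has come to 25.6 kcal/mol above the minimum at the reactant end of the path; O9-C2 measures 2.54 Å (bond order 0.06), C2-C6 measures 2.70 Å (0.06). The path goes on beyond the point at 98% of that stretch: the energy there is still 3.8 kcal/mol above the minimum at the product end of the path. For the whole step the calculation gives a reaction energy of 21.8 kcal/mol at B3LYP-D3(BJ)/def2-SVP in the gas phase, in electronic energy, between the minima at the two ends of the path.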